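Start with what sits on the reacting atoms in the drawn reaction, `C[CH:1]=[N+:3]=[N-:2].Fc1cccc(C[C:4]#[CH:8])c1>>C[C@H:1]1[N:3]=[N:2][CH:8]=[C:4]1Cc1cccc(F)c1`. The diazo carbon C1 carries a methyl group and a hydrogen, and the end nitrogen N2 has no group on it. The alkyne end C8 carries a hydrogen, and the inner alkyne carbon C4 carries a methylene group with an aryl ring on its far side. C1-C4 and N2-C8 form, and a ring of five atoms closes.

Both members use the same diazo compound, `CC=[N+]=[N-]`. The 3-fluorophenyl member has one fluorine on the aryl ring, `C#CCc1cccc(F)c1`, and the pentafluorophenyl member has five, `C#CCc1c(F)c(F)c(F)c(F)c1F`. The change sits beyond the methylene, neither on a reacting atom nor next to one.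

The forecaster reasoned that the diazo compound would donate electrons into the alkyne, and that a lower acceptor level there should ease bond formation. It thought the pentafluorophenyl group would pull harder on the alkyne. It reasoned that this pull should fade across the saturated methylene, and that the ring could not conjugate with the triple bond. It expected the perfluorinated ring to settle against the diazo fragment in the starting complex, and that contact would eat back part of the gain. The forecaster concluded that the two barriers would be effectively the same, with the pentafluorophenyl member marginally lower.

Here the level is ωB97M-V/def2-TZVP//B3LYP-D3(BJ)/def2-SVP in the gas phase, energies are told in electronic energy and a barrier is measured from the complex of the two partners, save where something else is named. The blind forecast that the two barriers would come out about the same does not hold: the barrier in electronic energy above the complex of the two partners at ωB97M-V/def2-TZVP//B3LYP-D3(BJ)/def2-SVP in the gas phase for the pentafluorophenyl member, 17.3 kcal/mol, is lower than that for the 3-fluorophenyl member, 18.9 kcal/mol. Side by side, the barrier in electronic energy above the complex of the two partners at ωB97M-V/def2-TZVP//B3LYP-D3(BJ)/def2-SVP in the gas phase of the 3-fluorophenyl member lies 1.6 kcal/mol above that of the pentafluorophenyl member. On the size of that gap, the blind forecast of 0.6 kcal/mol for the gap between the two barriers in electronic energy above the complex of the two partners at ωB97M-V/def2-TZVP//B3LYP-D3(BJ)/def2-SVP in the gas phase came out 1.0 kcal/mol too small.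

Now to the transition states of the two members. The bond orders are of Wiberg's kind, in the IAO basis and the charges are IAO charges, at B3LYP-D3(BJ)/def2-SVP. With the change hanging off C4, the natural question is C1-C4: how far has it come? Then N2-C8 at the alkyne end: how far has that one come? What charge sits on C1, N2, C4 and C8, and how evenly do the two new bonds form? The transition state is early in both members. Across the two structures, the two members are about the same in the mean share of their change in bond order that the two forming bonds have made, the charge on C1, the charge on N2, the charge on C4, the charge on C8 and the synchronicity, all at the transition state.

On the way to the product, C1-N3 drops to a single bond and C4-C8 drops from a triple to a double bond. The step ends at the ring, `C[C@H]1N=NC=C1Cc1cccc(F)c1` for one member and `C[C@H]1N=NC=C1Cc1c(F)c(F)c(F)c(F)c1F` for the other. The reaction energy in electronic energy between the minima at the two ends of the path at ωB97M-V/def2-TZVP//B3LYP-D3(BJ)/def2-SVP in the gas phase for the pentafluorophenyl member, -56.6 kcal/mol, is lower than that for the 3-fluorophenyl member, -54.4 kcal/mol.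

One further pair of barriers remains to be read. The pentafluorophenyl member shows a barrier for the pentafluorophenyl member of 15.8 kcal/mol in electronic energy above the complex of the two partners at B3LYP-D3(BJ)/def2-SVP in the gas phase. The 3-fluorophenyl member shows a barrier for the 3-fluorophenyl member of 16.8 kcal/mol in electronic energy above the complex of the two partners at B3LYP-D3(BJ)/def2-SVP in the gas phase.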